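`C[N+:9](C)([C@@H:6](C(=O)C(F)(F)F)[CH3:7])[O-:4]`

In the reactant, C6 carries one hydrogen, a trifluoroacetyl group, the methyl carbon C7 and the positively charged nitrogen N9; N9 also bears two methyl groups and the negatively charged oxygen O4. The reaction as drawn is `C[N+:9](C)([C@@H:6](C(=O)C(F)(F)F)[CH3:7])[O-:4]>>O=C(C(F)(F)F)[CH:6]=[CH2:7].C[N:9](C)[OH:4]`. The step drawn here, read from left to right, is a Cope elimination. The reactant, `[CH3:7][C@H:6](C(=O)C(F)(F)F)[N+:9](C)(C)[O-:4]`, is an amine oxide whose nitrogen stands on the carbon next to a ketone carbonyl group. Of the three hydrogens on C7, one, here called H7, passes from C7 to O4. The bond H7-C7 breaks and the new bond H7-O4 forms. The bond C6-N9 breaks as well, and C7-C6 rises to a double bond. Two bonds are lost and one new bond appears between named atoms. One product, `[CH2:7]=[CH:6]C(=O)C(F)(F)F`, is a trifluoromethyl ketone with a vinyl group on its carbonyl carbon: C6 keeps its one hydrogen, and C7 is a methylene end. The other product, `C[N:9](C)[OH:4]`, is dimethylhydroxylamine, in which N9 is neutral and O4 carries the former H7. C6 is a stereocentre in the reactant and has lost that status in the product, and both formal charges of the reactant are gone. Electronic energies in the gas phase are used throughout; reaction energies are differences between the separate, relaxed molecules of the two sides; one set of geometries, optimised at B3LYP-D3(BJ)/def2-SVP, serves both levels. The reaction energy of this step is 0.3 kcal/mol at B3LYP/def2-SVP, 8.6 kcal/mol at B3LYP-D3(BJ)/def2-SVP: a shift of +8.3 kcal/mol. Over 61 counted steps of this class, the same change of level shifts the reaction energy by +8.2 kcal/mol in the median, by +6.5 kcal/mol to +10.3 kcal/mol in eight of ten; this step, one of those counted, lies inside that span. For a further step of this class, add 8.2 kcal/mol to its reaction energy at B3LYP/def2-SVP to estimate the one at B3LYP-D3(BJ)/def2-SVP, allowing 2.1 kcal/mol, that span's farthest reach from its median; such a margin covers the move from one level to the other and says nothing of the error left at the second. On this step: 0.3 kcal/mol plus 8.2 kcal/mol gives 8.5 kcal/mol, against 8.6 kcal/mol at B3LYP-D3(BJ)/def2-SVP; the difference, 0.1 kcal/mol, is inside the margin.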